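Start with the bonds to look for in `CO[C:1](C)=[C:5]=O.FC(F)(F)[CH:7]=[O:3]>>CO[C@@:1]1(C)[C:5](=O)[O:3][C@@H:7]1C(F)(F)F`: C1-C7 forms, C5-O3 forms, and C1-C5 and C7-O3 each drop to a single bond. Does any atom leave? No: every atom of both reactants ends up in the product.

As drawn, from left to right, this step is a [2+2] cycloaddition of a ketene with a carbonyl compound to a beta-lactone.

What are you looking at on the left? It is the ketene `CO[C:1](C)=[C:5]=O`, in which C1 is doubly bonded to C5, and C5 is in turn doubly bonded to an oxygen atom that carries no label. What sits on C1? A methoxy group and a methyl group, and no hydrogen. C5 carries nothing beyond C1 and its oxygen.

The partner is the aldehyde `[O:3]=[CH:7]C(F)(F)F`. Here C7 is doubly bonded to O3, and C7 also carries a hydrogen and a trifluoromethyl group. The carbon next to C7 therefore bears three fluorine atoms. O3 has C7 as its one neighbour.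

Now follow the labels into the product `CO[C@@:1]1(C)[C:5](=O)[O:3][C@@H:7]1C(F)(F)F`. C1 is bound to C5 and C7, and O3 is bound to C5 and C7, so a ring closes. Walk around it and you pass C1, C5, O3 and C7: four ring atoms, three of them carbon and one oxygen.

How do you read C5 in the product? It keeps its doubly bonded oxygen and has O3 as a ring neighbour, and this is the ester group of the ring. What does C1 bear now? It has the methoxy group, the methyl group, C5 and C7, which makes four different neighbours. C7 has four different neighbours as well: the hydrogen, the trifluoromethyl group, O3 and C1. The product is drawn with a defined configuration at both of these carbons.

Which atoms does each new bond join? C1-C7 joins the carbon with the methoxy and methyl groups to the carbon with the trifluoromethyl group. C5-O3 joins the central carbon of the ketene to the oxygen of the aldehyde.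

At B3LYP-D3(BJ)/def2-SVP in the gas phase: electronic energies, counted from the complex of the two partners; a bond's progress is the share made of its change in Wiberg bond order between the path's two ends. This step's barrier is 16.1 kcal/mol and its reaction energy -39.7 kcal/mol. At the saddle point C1-C7 measures 2.20 Å (bond order 0.30) and C5-O3 measures 2.15 Å (bond order 0.22). On the mean the two forming bonds have come 26% of their way at the saddle point; the 342 steps of its class computed alike show a median of 34%, eight of ten between 29% and 41%: this step lies under the lower end of that span. Cut in two at their median reaction energy, -30.7 kcal/mol, these steps part so: the more downhill half has its saddle points at a median of 32%, the other half at 36%: 4 points apart, the more downhill half the less far along, but step by step the tie is weak (a correlation of +0.33 between reaction energy and progress; under +0.50): in this class the two halves do not part clearly; this step is of the more downhill half. Three classes computed alike, in the order of their median reaction energies, each with that median and with the median of how far the bonds have come at its saddle points: a 1,3-dipolar cycloaddition of a nitrile ylide to an alkene, 166 steps: -61.9 kcal/mol, 23%; this step's class, 342 steps: -30.7 kcal/mol, 34%; an azide-tetrazole ring closure, 382 steps: +0.9 kcal/mol, 36%. A next step of this step's class has 7 points to allow for around the class's median: eight of ten or more of its steps keep within that. At the more reliable ωB97M-V/def2-TZVP the median reaction energy for the 1,3-dipolar cycloaddition of a nitrile ylide to an alkene would be about -70 kcal/mol in place of -61.9 kcal/mol. At ωB97M-V/def2-TZVP the median reaction energy for the azide-tetrazole ring closure would be about -5 kcal/mol in place of +0.9 kcal/mol, so over half of the steps counted for it are downhill, not uphill.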